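Which bonds, named by their atom labels, have to be made and broken in `Fc1ccc([C:7](=[O:9])[N-:6][N+:2]#[C:1]c2ccccc2)cc1>>Fc1ccc(-[c:7]2[o:9][c:1](-c3ccccc3)[n:2][n:6]2)cc1`? As drawn, from left to right, this step is a ring closure of an N-acyl nitrile imine to a 1,3,4-oxadiazole.

One bond is new on the product side: C1-O9 forms. No bond between labelled atoms is lost outright. Three drawn bonds change their multiplicity instead. C1-N2 is a triple bond on the left and a double bond on the right. C7-O9 drops to a single bond. N6-C7 rises to a double bond.

What is the molecule on the left? It is an open chain. C7 is a carbonyl carbon with O9 as its oxygen, and C7 is joined to N6. N6 is joined to N2, and N2 is triple-bonded to C1. N6 carries a formal negative charge and N2 a formal positive charge, and the molecule as a whole is neutral.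

What is the molecule on the right? It holds one five-membered ring of two carbons, two nitrogens and one oxygen, and no atom carries a formal charge. The two nitrogens are neighbours, and the oxygen lies between the two carbons.

What sits at the reacting atoms? C1 has two neighbours on the left and three on the right. O9 has one neighbour on the left and two on the right. C1 bears a phenyl ring, and C7 bears a para-fluorophenyl ring.

One set of geometries, optimised at B3LYP-D3(BJ)/def2-SVP, serves both levels; electronic energies in the gas phase are used throughout; each reaction energy is taken between the reactant and the product, each at its lowest located minimum. This step's reaction energy reads -31.5 kcal/mol at B3LYP-D3(BJ)/def2-SVP and -30.5 kcal/mol at B3LYP-D3(BJ)/def2-TZVP; that is a shift of +1.0 kcal/mol. Within the class, over 134 counted steps, the median shift is +0.9 kcal/mol, with eight of ten between +0.1 kcal/mol and +1.4 kcal/mol; among those counted, this step lies inside that span. For a further step in this class, the class's rule gives its reaction energy at B3LYP-D3(BJ)/def2-TZVP as the one at B3LYP-D3(BJ)/def2-SVP plus 0.9 kcal/mol, allowing 0.8 kcal/mol, that span's farthest reach from its median; the margin is on the shift between the two levels alone, not on how accurate either level is. This step by the rule: -31.5 kcal/mol plus 0.9 kcal/mol comes to -30.6 kcal/mol, where B3LYP-D3(BJ)/def2-TZVP gives -30.5 kcal/mol, a gap of 0.1 kcal/mol, inside the margin. B3LYP-D3(BJ)/def2-TZVP puts this step's reaction energy too high: on the same geometries ωB97M-V/def2-TZVP gives -40.0 kcal/mol.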